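What happens in this step, `C[O:2][C:6](N)(N)[CH:1](C)[OH:9]>>C[O:2][CH:1](C)[C:6](N)(N)[OH:9]`, and how high is its barrier?

Two bonds have to be made, C6-O9 and C1-O2, and two have to be broken, C6-O2 and C1-O9. This step is classed by the bonds that change in it: two carbon-oxygen bonds form and two carbon-oxygen bonds break; the other members are steps that start from one molecule, taken from two public data sets and computed anew, that share this pattern. For the class it counts which bonds change and which of them share an atom, nothing else in the molecule; no member has more than 9 non-hydrogen atoms.

Begin with the reactant, an open chain with no ring as drawn. C6 is the carbon that bears two amino groups and no hydrogen; its other two bonds go to C1 and to O2. O2 is a methoxy oxygen, which also carries a methyl group. C1 is the neighbouring carbon, and it bears a methyl group, one hydrogen and the hydroxyl oxygen O9. All the bonds at the four reacting atoms are single bonds as drawn, and no atom carries a formal charge. At the saddle point the reacting atoms form a ring of four atoms, which runs C6, O2, C1, O9. New in the product are C6-O9 and C1-O2: C6 now bears the hydroxyl oxygen O9 beside its two amino groups, and C1 now bears the methoxy oxygen O2 beside its methyl group and its hydrogen.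

Barriers from the minimum at the reactant end of the path, in electronic energy, in the gas phase, on geometries optimised at B3LYP-D3(BJ)/def2-SVP. +0.1 kcal/mol: by so much this step's barrier moves from B3LYP/def2-SVP, 68.9 kcal/mol, to B3LYP-D3(BJ)/def2-SVP, 69.0 kcal/mol. Eight of ten of the 127 steps of its class computed alike show a move between -0.6 kcal/mol and 0.0 kcal/mol, with a median of -0.3 kcal/mol: this step lies over the upper end of that span. A small median move, -0.3 kcal/mol: the allowance is what to mind; for a next step computed alike expect the barrier at B3LYP-D3(BJ)/def2-SVP within 0.3 kcal/mol of its barrier at B3LYP/def2-SVP plus the class's median: of the steps counted, eight of ten or more bear that out. With nothing added this step's barriers at B3LYP/def2-SVP and at B3LYP-D3(BJ)/def2-SVP lie 0.1 kcal/mol apart; the sum with the median, 68.6 kcal/mol, is 0.4 kcal/mol off, outside the allowance; here the barrier at B3LYP/def2-SVP taken as it is lies nearer than the sum. This step is itself among the 127 steps counted.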